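`CC[N+:1](=[CH2:3])[O-:4].NC(=O)[CH:8]=[CH2:2]>>CC[N:1]1[CH2:3][C@@H:8](C(N)=O)[CH2:2][O:4]1`

`COC(=O)C[N+:1](=[CH2:3])[O-:4].NC(=O)[CH:8]=[CH2:2]>>COC(=O)C[N:1]1[CH2:3][C@@H:8](C(N)=O)[CH2:2][O:4]1`

Read from left to right, both reactions drawn here are of one class: each is a 1,3-dipolar cycloaddition of a nitrone to an alkene.

What stays the same in the ethyl member and the (methoxycarbonyl)methyl member is the alkene and the reacting skeleton of the nitrone. The alkene is the primary amide of acrylic acid: C8 carries the carbamoyl group and is doubly bonded to the terminal methylene C2. The nitrone presents a three-atom unit, C3, N1 and O4, in which N1 bears the formal positive charge, O4 the formal negative charge, and C3 is a methylene doubly bonded to N1. In both reactions two bonds form, C3-C8 and O4-C2, and none of the drawn bonds breaks. The C3-N1 bond drops to a single bond, and the C8-C2 bond drops to a single bond. The one change lies in the group on N1. N1 forms no new bond, yet it is the middle atom of the dipole, bonded directly to C3 and O4, the two atoms that gain a bond. The ethyl member has an ethyl group there; the (methoxycarbonyl)methyl member has a methylene carrying a methyl ester. The products are saturated rings of five atoms, in the order N1, C3, C8, C2, O4, with the carbamoyl group on C8 and the varied group still on N1.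

A barrier means, for both members, the height above the separated molecules; the geometries come from B3LYP-D3(BJ)/def2-SVP for both levels; two barriers that lie 1.0 kcal/mol or less apart count as too close to call; electronic energy and the gas phase hold for every barrier here. The members are compared by their exo transition states, and the endo ones are left out.

At M06-2X/def2-TZVP, the ethyl member has a barrier of 10.0 kcal/mol and the (methoxycarbonyl)methyl member one of 8.9 kcal/mol; the gap is 1.1 kcal/mol, and the lower barrier is the (methoxycarbonyl)methyl member's.

The barriers at ωB97M-V/def2-TZVP are 9.9 kcal/mol for the ethyl member and 8.8 kcal/mol for the (methoxycarbonyl)methyl member; between the two lies a gap of 1.1 kcal/mol, the (methoxycarbonyl)methyl member being the lower.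

Going from M06-2X/def2-TZVP to ωB97M-V/def2-TZVP, the barrier of the ethyl member moves by -0.1 kcal/mol, that of the (methoxycarbonyl)methyl member by -0.1 kcal/mol: taken as the (methoxycarbonyl)methyl member's barrier less the ethyl member's, the gap is -1.1 kcal/mol before the change and after, no move to the tenth.

Among 268 counted pairs that 330 reactions of the class form, the sizes of the moves have these medians: 0.7 kcal/mol for a barrier, 0.2 kcal/mol for a gap; for eight of ten gaps the move is 0.5 kcal/mol or less; where the gap is called at M06-2X/def2-TZVP, in 170 pairs, the order holds at ωB97M-V/def2-TZVP in 159, turns in none and is too close to call in 11; the count holds this pair too.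

If a further pair of this class is in question, take the gap at M06-2X/def2-TZVP as the estimate of the gap at ωB97M-V/def2-TZVP, usually to within 0.5 kcal/mol; the barriers themselves move at least twice as far: 0.7 kcal/mol in the median against 0.2 kcal/mol; none of these numbers says how accurate either level is.

This pair's gap moves by 0.0 kcal/mol, within the 0.5 kcal/mol that eight of ten keep; the (methoxycarbonyl)methyl member has the lower barrier at M06-2X/def2-TZVP and at ωB97M-V/def2-TZVP alike: the order holds.

How often such an estimate holds was counted on some computed cases of the class; for further cases it may hold less often.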